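Which bonds have to be made, and which broken, in `O=c1o[cH:8][cH:3][cH:2][c:5]1C(F)(F)F.C1CC1[C:6]#[CH:4]>>O=C1O[C@@H:8]2[CH:3]=[CH:2][C@@:5]1(C(F)(F)F)[C:6](C1CC1)=[CH:4]2`?

As drawn, from left to right, this step is a Diels-Alder reaction of a 2-pyrone with an alkyne.

Two bonds have to be made: C5-C6 and C8-C4. No bond breaks in this step as drawn. Four further bonds change their order between the two sides.

What are the two molecules? The pyrone `O=c1o[cH:8][cH:3][cH:2][c:5]1C(F)(F)F` is a six-membered ring of five carbons and one oxygen. The ring oxygen is bonded to the carbonyl carbon on one side and to C8 on the other. From C8 the ring runs through C3 and C2 to C5, and C5 is bonded to the carbonyl carbon. C8, C3 and C2 each bear one hydrogen, and C5 bears the trifluoromethyl group. The alkyne `[CH:4]#[C:6]C1CC1` has a terminal carbon, C4, which bears one hydrogen, and an inner carbon, C6, which bears the cyclopropyl group.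

Which atoms are joined? C5 and C8 are the two ends of the four-carbon run of the pyrone. C5, with its trifluoromethyl group, is joined to C6, the carbon with the cyclopropyl group. C8, with its hydrogen and the ring oxygen, is joined to C4, the carbon with the hydrogen.

What becomes of the bonds between them? C5-C2 drops to a single bond. C3-C8 drops to a single bond. C2-C3 rises to a double bond. C6-C4, the triple bond of the alkyne, is a double bond in the product.

What is new in the product `O=C1O[C@@H:8]2[CH:3]=[CH:2][C@@:5]1(C(F)(F)F)[C:6](C1CC1)=[CH:4]2`? A six-membered ring of carbons only now runs through C5, C2, C3, C8, C4 and C6, and the carbonyl carbon and the ring oxygen form a two-atom bridge from C5 to C8. C5 now bears four carbons, and C8 bears the oxygen, one hydrogen and two ring carbons.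

B3LYP-D3(BJ)/def2-SVP for energies, geometries and harmonic frequencies alike, ideal gases at 298.15 K and 1 atm each; in this class two molecules meet at the saddle point, and barriers count from the separated molecules.

A Gibbs free energy of activation adds to the electronic barrier the changes in zero-point energy, thermal enthalpy and, times minus the temperature, entropy.

The barrier goes from 15.4 kcal/mol in electronic energy to 28.9 kcal/mol in free energy: by +13.5 kcal/mol.

Two molecules become one unit at the saddle point, so free motion turns into vibration: the entropy term alone comes to +13.4 kcal/mol.

157 reactions counted for the class: a median correction of +13.5 kcal/mol, four in five between +12.4 kcal/mol and +14.8 kcal/mol; here it lies inside that range.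

For a further reaction of the class: its electronic barrier plus 13.5 kcal/mol, margin 1.3 kcal/mol: enough in at least four of five counted reactions.

Here: 15.4 kcal/mol plus 13.5 kcal/mol makes 28.9 kcal/mol, against 28.9 kcal/mol computed: 0.0 kcal/mol apart, inside the margin. On the same geometries the more reliable ωB97M-V/def2-TZVP gives this step an electronic barrier of 22.7 kcal/mol.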